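Notes to self on this ring closure, drawn in full as `C/[N+:8]([CH2-:4])=[CH:7]\C#N.CCO[C:1]#[CH:2]>>CCO[C:1]1=[CH:2][CH2:4][N:8](C)[C@H:7]1C#N`. Groups come first. On the ylide, N8 carries a methyl group and the formal plus charge, and it is bonded to two further carbons. One is C4, a methylene end with the formal minus charge. The other is C7, double-bonded to N8, with one hydrogen and the cyano group on it. The cyano group is a substituent on C7, and its own atoms carry no labels. On the alkyne, `[CH:2]#[C:1]OCC`, C1 carries the ethoxy group through its oxygen, and C2 is the terminal carbon with one hydrogen. C1 and C2 are joined by a triple bond.

So each partner brings two carbon ends: C4 and C7 on the ylide, with N8 between them, and C1 and C2 on the alkyne. Which end meets which? The product `CCO[C:1]1=[CH:2][CH2:4][N:8](C)[C@H:7]1C#N` answers that as drawn: C7 is joined to C1, and C4 is joined to C2. The ethoxy-bearing carbon therefore stands next to the cyano-bearing carbon in the product. C7-C1 forms and C4-C2 forms in the same step, and nothing breaks away: the product holds every atom of both partners.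

The product's ring has five members: C1, C2, C4, N8 and C7. C1-C2 drops to a double bond there, with the ethoxy group still on C1, so the product is an enol ether. N8 is neutral in the product, with three single bonds: to the methyl group, to C4 and to C7. C7 has four different substituents, namely hydrogen, the cyano group, N8 and C1, and the product is drawn as one stereoisomer at that carbon.

How high is the barrier of this step, and how far does it differ from one setting to the next?

Each number in a solvent rests on single points at the gas-phase geometries, in electronic energy at B3LYP-D3(BJ)/def2-SVP, and is set against the gas phase; the barrier is counted from the complex of the two partners; up to 0.5 kcal/mol counts as about the same. The calculation finds a barrier of 8.0 kcal/mol in the gas phase for this step. In the conductor-like model acetonitrile raises the barrier by 0.2 kcal/mol and toluene raises it by 0.1 kcal/mol: both count as about the same as in the gas phase. In SMD acetonitrile raises the barrier by 0.1 kcal/mol and toluene leaves it unchanged to the tenth of a kcal/mol: both count as about the same as in the gas phase. For each solvent the two continuum models, the conductor-like one and SMD, give barriers within 0.5 kcal/mol of each other. The charges are IAO charges. The labelled atoms are C1 and C2 of the alkyne and C4, N8 and C7 of the ylide: at them C7-C1 and C4-C2 are the new bonds, and C1-C2 drops to a double bond. The labelled atoms bear 0.16 e less charge, whatever its sign, at the transition state than at the reactant end of the path. In every 100 steps computed alike whose labelled atoms bear over 0.10 e less charge, signs aside, at the transition state, acetonitrile in the conductor-like model lowers the barrier in 31, raises it in 34 and leaves it about the same in 35: this step belongs to the 35 with about the same barrier; in SMD acetonitrile leaves this step's barrier about the same.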